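`F[C:7]([CH:2]=[CH2:5])=[CH2:1].COC(=O)[C:8](F)=[CH2:9]`

Student: If a paper quotes one barrier for this cycloaddition, how much does that number depend on the level of theory that stands beside it?

Tutor: Begin with the bonds. Two bonds have to be made: C5-C8 forms, and C1-C9 forms. Nothing is broken outright. Within the diene `[CH2:5]=[CH:2][C:7](=[CH2:1])F`, C5-C2 drops to a single bond and C7-C1 drops to a single bond, while C2-C7 between them rises to a double bond. Within the alkene `[CH2:9]=[C:8](F)C(=O)OC`, C8-C9 drops to a single bond. With labels the whole step is `F[C:7]([CH:2]=[CH2:5])=[CH2:1].COC(=O)[C:8](F)=[CH2:9]>>COC(=O)[C@:8]1(F)[CH2:5][CH:2]=[C:7](F)[CH2:1][CH2:9]1`. C7 carries a fluorine atom, and C8 carries both a fluorine atom and the ester group, so in the product `COC(=O)[C@:8]1(F)[CH2:5][CH:2]=[C:7](F)[CH2:1][CH2:9]1` the carbon C8 bears four different neighbours. At the saddle point the reacting atoms form a ring of six atoms, with the diene s-cis and the approach exo.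

The saddle point and the minima on both sides were optimised at B3LYP-D3(BJ)/def2-SVP in the gas phase. Every other level named below is a single point on those structures. Before any energy appears, fix the convention: energies are given in electronic energy at B3LYP-D3(BJ)/def2-SVP in the gas phase, unless something else is named, and a barrier is counted from the separated molecules.

Now your question splits into several. What does another basis set do to the barrier? What does another functional do? By how many kilocalories per mole? Let us take the levels one by one, the shifts ahead of the barriers.

For the relative of the home level that has its own basis set, going from B3LYP-D3(BJ)/def2-SVP to B3LYP/6-31G(d)//B3LYP-D3(BJ)/def2-SVP, in electronic energy in the gas phase, raises the barrier, counted from the separated molecules, by 8.3 kcal/mol (this shift includes the effect of dropping the dispersion correction). Keeping the home functional, going from B3LYP-D3(BJ)/def2-SVP to B3LYP-D3(BJ)/def2-TZVP//B3LYP-D3(BJ)/def2-SVP, in electronic energy in the gas phase, raises the barrier, counted from the separated molecules, by 3.3 kcal/mol.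

Next comes the second functional, again with two basis sets. Here going from B3LYP-D3(BJ)/def2-SVP to PBE0-D3(BJ)/def2-SVP//B3LYP-D3(BJ)/def2-SVP, in electronic energy in the gas phase, lowers the barrier, counted from the separated molecules, by 1.6 kcal/mol. With its other basis set, going from B3LYP-D3(BJ)/def2-SVP to PBE0-D3(BJ)/def2-TZVP//B3LYP-D3(BJ)/def2-SVP, in electronic energy in the gas phase, moves the barrier, counted from the separated molecules, by 0.5 kcal/mol, which counts as about the same.

One level remains, and going from B3LYP-D3(BJ)/def2-SVP to ωB97X-D/def2-SVP//B3LYP-D3(BJ)/def2-SVP, in electronic energy in the gas phase, raises the barrier, counted from the separated molecules, by 4.3 kcal/mol.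

Those are the differences. A paper quotes the barrier itself, always with a level beside it. In the same order of levels: keeping the structures of the saddle point and of the minima on both sides as B3LYP-D3(BJ)/def2-SVP gave them, the barrier in electronic energy above the separated molecules in the gas phase is 13.3 kcal/mol at B3LYP-D3(BJ)/def2-SVP, 21.6 kcal/mol at B3LYP/6-31G(d), 16.6 kcal/mol at B3LYP-D3(BJ)/def2-TZVP, 11.7 kcal/mol at PBE0-D3(BJ)/def2-SVP, 13.9 kcal/mol at PBE0-D3(BJ)/def2-TZVP and 17.6 kcal/mol at ωB97X-D/def2-SVP.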